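As drawn, `CO[c:6]1c(=O)o[cH:4][cH:3][cH:7]1.C[C:9]#[CH:8]>>CO[C@:6]12C(=O)O[C@H:4]([CH:3]=[CH:7]1)[CH:8]=[C:9]2C` places the methoxy group on C6, which is bonded to the lactone carbonyl carbon and to C7. C4 bears a hydrogen and is bonded to the ring oxygen and to C3. On the alkyne, C9 carries the methyl group and C8 carries a hydrogen.

The step drawn here, read from left to right, is a Diels-Alder reaction of a 2-pyrone with an alkyne.

Read from the drawing, C6-C9 and C4-C8 form, C3-C7 rises to a double bond, C6-C7 and C3-C4 drop to single bonds, and C9-C8 drops to a double bond. The carbonyl carbon and the ring oxygen then bridge C4 and C6 in `CO[C@]12C=C[C@H](C=C1C)OC2=O`.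

The forecaster reasoned that the pyrone would sacrifice its delocalization through the ring oxygen and the lactone carbonyl as the ring carbons rehybridized. It thought that the alkyne would offer no strong electronic bias and poor frontier-orbital complementarity with the diene. It also expected the methyl group on C9 to hinder bonding at C6 mildly. The forecaster concluded that these features would push the barrier up. For the overall energy, the forecaster argued that trading two pi bonds for two sigma bonds should release energy. The lost delocalization and the bridgehead quaternary carbon should offset part of that gain, and the double bond inside the bicycle should add to the offset.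

Energies are given in electronic energy at ωB97M-V/def2-TZVP//B3LYP-D3(BJ)/def2-SVP in the gas phase, unless something else is named, and a barrier is counted from the separated molecules. Between the separated molecules and the saddle point, the calculation finds a 23.3 kcal/mol barrier in electronic energy above the separated molecules at ωB97M-V/def2-TZVP//B3LYP-D3(BJ)/def2-SVP in the gas phase. The blind forecast of 30.0 kcal/mol for the barrier in electronic energy above the separated molecules at ωB97M-V/def2-TZVP//B3LYP-D3(BJ)/def2-SVP in the gas phase was 6.7 kcal/mol too high.

The same geometries can be carried to other levels. Side by side, the barrier in electronic energy above the separated molecules in the gas phase, always with the saddle point and the minima on both sides as optimised at B3LYP-D3(BJ)/def2-SVP, comes to 17.5 kcal/mol at B3LYP-D3(BJ)/def2-SVP, 23.7 kcal/mol at M06-2X/def2-TZVP, 15.2 kcal/mol at PBE0-D3(BJ)/def2-SVP, 18.8 kcal/mol at PBE0-D3(BJ)/def2-TZVP and 23.3 kcal/mol at ωB97M-V/def2-TZVP. Each shift is then counted against the level of the geometries. In electronic energy in the gas phase, the change from B3LYP-D3(BJ)/def2-SVP to M06-2X/def2-TZVP//B3LYP-D3(BJ)/def2-SVP raises the barrier, counted from the separated molecules, by 6.2 kcal/mol. Next, in electronic energy in the gas phase, the change from B3LYP-D3(BJ)/def2-SVP to PBE0-D3(BJ)/def2-SVP//B3LYP-D3(BJ)/def2-SVP lowers the barrier, counted from the separated molecules, by 2.3 kcal/mol. Finally, in electronic energy in the gas phase, the change from B3LYP-D3(BJ)/def2-SVP to PBE0-D3(BJ)/def2-TZVP//B3LYP-D3(BJ)/def2-SVP raises the barrier, counted from the separated molecules, by 1.3 kcal/mol.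

Continuum media come last. Going from the gas phase to a conductor-like polarizable continuum model of toluene at B3LYP-D3(BJ)/def2-SVP, in electronic energy, raises the barrier, counted from the separated molecules, by 2.1 kcal/mol, and going from the gas phase to the SMD (solvation model based on density) continuum model of toluene at B3LYP-D3(BJ)/def2-SVP, in electronic energy, raises the barrier, counted from the separated molecules, by 1.7 kcal/mol. Going from the gas phase to a conductor-like polarizable continuum model of acetonitrile at B3LYP-D3(BJ)/def2-SVP, in electronic energy, raises the barrier, counted from the separated molecules, by 3.9 kcal/mol, and going from the gas phase to the SMD (solvation model based on density) continuum model of acetonitrile at B3LYP-D3(BJ)/def2-SVP, in electronic energy, raises the barrier, counted from the separated molecules, by 3.3 kcal/mol.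

There remains the question of where the step leads. The path closes with a reaction energy in electronic energy between the minima at the two ends of the path at ωB97M-V/def2-TZVP//B3LYP-D3(BJ)/def2-SVP in the gas phase that comes to -32.5 kcal/mol. The geometry's own level gives a reaction energy in electronic energy between the minima at the two ends of the path at B3LYP-D3(BJ)/def2-SVP in the gas phase that comes to -27.6 kcal/mol. The two sides yield a reaction energy in electronic energy between the separate, relaxed molecules of the two sides at ωB97M-V/def2-TZVP//B3LYP-D3(BJ)/def2-SVP in the gas phase that comes to -36.6 kcal/mol. The blind forecast of -21.0 kcal/mol for the reaction energy in electronic energy between the separate, relaxed molecules of the two sides at ωB97M-V/def2-TZVP//B3LYP-D3(BJ)/def2-SVP in the gas phase was 15.6 kcal/mol too high.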